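In `Fc1c(F)c(F)c(N2CC[C:8](=[O+:6][O-:1])CC2)c(F)c1F>>Fc1c(F)c(F)c(N2CC[C:8]3(CC2)[O:1][O:6]3)c(F)c1F`, two methylene groups sit on C8, and C8 is joined by a double bond to O6, which in turn bears O1. As drawn, from left to right, this step is a closure of a carbonyl oxide to a dioxirane. The reactant is a piperidine in which C8 is the ring carbon opposite the nitrogen: the six-membered ring runs from C8 through two methylene groups on each side to that nitrogen, and three bonds separate C8 from it along either side. The nitrogen bears a pentafluorophenyl ring, with one fluorine on each of the five aryl carbons that are not bonded to nitrogen. C8 carries no hydrogen and has three neighbours in the reactant: the two methylene carbons and O6. O1 is terminal, bonded to O6 alone. Formal charges stand on both oxygens, positive on O6 and negative on O1, and the molecule as a whole is neutral. All the reacting atoms belong to one molecule, and no second species enters the step. One new bond forms, C8-O1, between the terminal oxygen and the carbon, and C8-O6 drops to a single bond. New in the product is a three-membered dioxirane ring of C8, O1 and O6, spiro-joined to the piperidine at C8, which now bears two oxygens and two methylene groups; neither oxygen carries a formal charge. The geometries come from B3LYP-D3(BJ)/def2-SVP; the barriers, electronic energies in the gas phase, count from the reactant at its lowest located minimum. The barrier of this step: 20.2 kcal/mol at M06-2X/def2-TZVP; 18.1 kcal/mol at ωB97M-V/def2-TZVP; the move, -2.1 kcal/mol. Computed alike, 32 steps of its class show a median move of -2.5 kcal/mol; the middle eight tenths reach from -2.8 kcal/mol to -2.3 kcal/mol: this step lies over the upper end of that span. For a next step computed alike expect the barrier at ωB97M-V/def2-TZVP within 0.3 kcal/mol of its barrier at M06-2X/def2-TZVP plus the class's median: of the steps counted, eight of ten or more bear that out. Taken as it is, this step's barrier at M06-2X/def2-TZVP misses the one at ωB97M-V/def2-TZVP by 2.1 kcal/mol; adding the median gives 17.7 kcal/mol and leaves 0.4 kcal/mol: outside the allowance. This step belongs to the 32 steps counted.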